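Look first at what sits on the reacting atoms in `Br[C:4](/[CH:6]=[CH:3]\[CH:8]=[CH2:1])=[CH2:9]`. You have an open chain of six carbons with three double bonds as drawn. The two ends, C1 and C9, are both methylene carbons. C9 is joined to C4, and C4 is the carbon that bears the bromine. C1 is joined to C8, which carries only a hydrogen. The middle double bond, between C3 and C6, is drawn cis.

What has to happen to reach `Br[C:4]1=[CH:6][CH:3]=[CH:8][CH2:1][CH2:9]1`? The product is a six-membered ring, so the two chain ends must be joined. C1-C9 forms. Around it the double bonds shift by one position. C1-C8 drops to a single bond, and C8-C3 rises to a double bond. C3-C6 drops to a single bond, and C6-C4 rises to a double bond. C4-C9 drops to a single bond. The bromine stays on C4 throughout.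

What would you say from the structures alone? A forecaster who saw no number reasoned that six electrons would reorganise around the closing ring in a single pericyclic event. It reasoned that no intermediate and no hidden second event should appear, so the path was expected to run in one stage. The forecaster argued that the chain would already be twisted and its ends pyramidalised at the top, so it expected a central transition state. The forecaster thought the bromine, standing away from the chain ends, should change the barrier only a little from the unsubstituted case. It expected a demanding closure and committed to a barrier on that reasoning.

Now follow the path itself, and fix two conventions before you start. On the energies, what follows is electronic energy at B3LYP-D3(BJ)/def2-SVP in the gas phase wherever nothing else is named, with each barrier counted from the minimum at the reactant end of the path. On the bonds, by bond order is meant the Wiberg bond order in the IAO basis.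

Where is the top, and how close have the chain ends come there? Keep your eye on the gap between the two methylene carbons: at 50% of the stretch of the path in which the bonds change the electronic energy at B3LYP-D3(BJ)/def2-SVP in the gas phase is 19.3 kcal/mol above the minimum at the reactant end of the path, with C1-C9 at 2.28 Å (bond order 0.41). For the height of the climb the calculation gives a 19.3 kcal/mol barrier in electronic energy above the minimum at the reactant end of the path at B3LYP-D3(BJ)/def2-SVP in the gas phase. Single points on the same geometries put beside it a 23.8 kcal/mol barrier in electronic energy above the minimum at the reactant end of the path at ωB97M-V/def2-TZVP//B3LYP-D3(BJ)/def2-SVP in the gas phase. As for the height, the blind forecast of 29.0 kcal/mol for the barrier in electronic energy above the minimum at the reactant end of the path at B3LYP-D3(BJ)/def2-SVP in the gas phase came out 9.7 kcal/mol too high.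

And the place of the saddle point on the path? The blind forecast that the transition state would be central holds: judged by how far the bond changes have come, the transition state is central.

Next, go on toward the product end and look at the same pair of atoms again, now as ring neighbours. There, at 95% of the stretch of the path in which the bonds change the electronic energy at B3LYP-D3(BJ)/def2-SVP in the gas phase is 6.0 kcal/mol below the minimum at the reactant end of the path, with C1-C9 at 1.70 Å (bond order 0.93).

One question is left: how many stages does the path have? On the shape of the path, the blind forecast that the path would run in one stage holds: along the path the bonds change in one stage.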